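How does the azide join the alkene in this step, where does the transition state lie, and how high is the barrier?

The answer begins at the reactant end of the path, with two molecules and the reaction as drawn: `CS(=O)(=O)[N:2]=[N+:6]=[N-:7].N#CC[CH:9]=[CH2:8]>>CS(=O)(=O)[N:2]1[N:6]=[N:7][CH2:8][C@H:9]1CC#N`. As drawn, from left to right, this step is a 1,3-dipolar cycloaddition of an azide to an alkene.

In the azide, a methylsulfonyl group stands on N2, and the chain runs from N2 through N6, which carries the formal positive charge, to N7, which carries the formal negative charge. In the alkene, C9 bears the cyanomethyl group and C8 is the methylene end, joined to C9 by a double bond. On the right of the arrow, a five-membered ring holds N2, N6, N7, C8 and C9. N2 has three neighbours there: the sulfur, N6 and C9. C8 is a methylene in the ring, bonded to N7 and C9. C9 is a drawn stereocentre, with hydrogen, N2, C8 and the cyanomethyl group as its four neighbours. The sulfur keeps its two oxygens and its methyl group on both sides of the arrow, and the cyano group is drawn alike on both sides.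

Reading the two sides against each other, two bonds form: N2-C9 and N7-C8. The drawn double bond N2-N6 drops to a single bond, and C9-C8 drops to a single bond as well. N6 and N7 are joined by a double bond on both sides of the drawing.

Two things have to be read along the path: the place of the transition state and the height of the barrier. For the energies, what follows is electronic energy at B3LYP-D3(BJ)/def2-SVP in the gas phase, with each barrier counted from the complex of the two partners, wherever nothing else is named. For the bonds, charges are IAO charges and bond orders are Wiberg bond orders in the IAO basis.

Where does the transition state lie? The transition state comes at 43% of the stretch of the path in which the bonds change. The pairs to look at there are N2 with C9 and N7 with C8: at 43% of the stretch of the path in which the bonds change, the electronic energy at B3LYP-D3(BJ)/def2-SVP in the gas phase is 19.8 kcal/mol above the complex of the two partners, with N2-C9 at 2.21 Å (bond order 0.29), N7-C8 at 2.10 Å (0.39).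

How high is the barrier of this step? The calculation assigns the step a barrier of 19.8 kcal/mol in electronic energy above the complex of the two partners at B3LYP-D3(BJ)/def2-SVP in the gas phase. Beside it stands a barrier of 24.3 kcal/mol in electronic energy above the complex of the two partners at ωB97M-V/def2-TZVP//B3LYP-D3(BJ)/def2-SVP in the gas phase.

How far along are the two forming bonds at the transition state? Early or late is judged here by the bond orders: on average the two forming bonds have come 35% of their way at the transition state (early under 40%, late over 60%), which makes it early; the place on the way, in per cent of the stretch, is a second measure. In the calculation, along the path the bonds change in one stage.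

Then look again at N2-C9 and N7-C8: at 99% of the stretch of the path in which the bonds change, the electronic energy at B3LYP-D3(BJ)/def2-SVP in the gas phase is 10.2 kcal/mol below the complex of the two partners, with N2-C9 at 1.63 Å (bond order 0.88), N7-C8 at 1.51 Å (0.97). From the point at 99% of that stretch the energy has 11.3 kcal/mol yet to fall to the minimum at the product end of the path. The path as a whole carries a reaction energy of -21.5 kcal/mol in electronic energy between the minima at the two ends of the path at B3LYP-D3(BJ)/def2-SVP in the gas phase.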